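`C[C@H:1](O)[C:3](N)=[O:4]`

Four atoms, C1, H1, C3 and O4, make up the ring at the saddle point of this step: `C[C@H:1](O)[C:3](N)=[O:4]>>C[C@:1]1(O)[O:4][C@H:3]1N`.

The drawn structures say what has to change. In the reactant, C1 carries a methyl group, a hydroxyl group and H1, while C3 carries an amino group and a double bond to O4. In the product, the former H1 stands on C3, and C1, O4 and C3 are joined in a three-membered ring, with the methyl and hydroxyl groups on C1 and the amino group on C3. C1-H1 breaks and C3-H1 forms. C1-O4 closes the ring as a new bond, and C3-O4 drops to a single bond.

The saddle point and the minima on both sides were optimised at B3LYP-D3(BJ)/def2-SVP in the gas phase. B3LYP/def2-SVP is the first of the single points on those structures and M06-2X/def2-TZVP the second. How high is the barrier at each of these three levels? How far apart do the two ends of the path lie at each? And how far does each single point stand from the geometry's own level?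

What follows is electronic energy at B3LYP-D3(BJ)/def2-SVP in the gas phase wherever nothing else is named, with each barrier counted from the minimum at the reactant end of the path. For this shift of hydrogen and closure of the ring, the calculation gives a barrier of 83.1 kcal/mol in electronic energy above the minimum at the reactant end of the path at B3LYP-D3(BJ)/def2-SVP in the gas phase. The first single point yields a barrier of 83.0 kcal/mol in electronic energy above the minimum at the reactant end of the path at B3LYP/def2-SVP//B3LYP-D3(BJ)/def2-SVP in the gas phase. The second single point yields a barrier of 82.8 kcal/mol in electronic energy above the minimum at the reactant end of the path at M06-2X/def2-TZVP//B3LYP-D3(BJ)/def2-SVP in the gas phase.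

The two ends of the path are the next question. Between the reactant and the three-membered ring stands a 33.5 kcal/mol reaction energy in electronic energy between the minima at the two ends of the path at B3LYP-D3(BJ)/def2-SVP in the gas phase. From the first single point comes a 32.9 kcal/mol reaction energy in electronic energy between the minima at the two ends of the path at B3LYP/def2-SVP//B3LYP-D3(BJ)/def2-SVP in the gas phase. From the second comes a 29.4 kcal/mol reaction energy in electronic energy between the minima at the two ends of the path at M06-2X/def2-TZVP//B3LYP-D3(BJ)/def2-SVP in the gas phase.

Now the shifts of the barrier, taken in the same order. Between the first single point and the geometry's own level stands the dispersion term. At B3LYP-D3(BJ)/def2-SVP, in electronic energy, the D3(BJ) dispersion term moves the barrier, counted from the minimum at the reactant end of the path, by 0.1 kcal/mol, which counts as about the same. The second single point remains. Set against B3LYP-D3(BJ)/def2-SVP, M06-2X/def2-TZVP//B3LYP-D3(BJ)/def2-SVP moves the barrier, counted from the minimum at the reactant end of the path, by 0.3 kcal/mol, which counts as about the same, both in electronic energy in the gas phase.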